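Bonds to make and break in `Clc1ccc([C:9]#[N+:4][S-:1])cc1.c1coc([C:8]#[CH:5])c1>>Clc1ccc(-[c:9]2[n:4][s:1][cH:5][c:8]2-c2ccco2)cc1`: C9-C8 and S1-C5 form, and nothing breaks. As drawn, from left to right, this step is a 1,3-dipolar cycloaddition of a nitrile sulfide to an alkyne.

Start with the nitrile sulfide, `Clc1ccc([C:9]#[N+:4][S-:1])cc1`. Its reacting part is a chain of three atoms, C9, N4 and S1. C9 is triple-bonded to N4, N4 carries the formal plus charge, and S1 is the terminal atom and carries the formal minus charge. Beyond the chain, C9 bears a benzene ring with a chlorine para to the point of attachment.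

The partner is `c1coc([C:8]#[CH:5])c1`, a terminal alkyne with C8 triple-bonded to C5. C5 carries one hydrogen. C8 carries a furan ring, joined through the ring carbon next to the furan oxygen.

Now pair the ends as drawn. The carbon of the nitrile sulfide, C9, meets the alkyne carbon with the furan ring, C8. The sulfur, S1, meets the alkyne carbon with the hydrogen, C5. C9-N4 and C8-C5 are each drawn triple on the left and as ring bonds on the right, and both atom pairs stay bonded. The link between nitrogen and sulfur also stays. The chlorine, the benzene ring and the furan ring take no part in the bond changes as drawn.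

What is new in `Clc1ccc(-[c:9]2[n:4][s:1][cH:5][c:8]2-c2ccco2)cc1` is a five-membered isothiazole ring made of S1, N4, C9, C8 and C5, with no formal charges left. C9 now bears the chlorophenyl group, C8 the furan ring, and C5 its hydrogen and S1.

Gas phase, electronic energies, barriers from the separated molecules; the geometries come from B3LYP-D3(BJ)/def2-SVP. This step's barrier reads 5.7 kcal/mol at B3LYP-D3(BJ)/def2-SVP and 8.8 kcal/mol at ωB97M-V/def2-TZVP, a move by +3.1 kcal/mol. The 298 steps of its class computed alike show +3.9 kcal/mol in the median for that change, eight of ten between +3.2 kcal/mol and +5.3 kcal/mol: this step lies under the lower end of that span. Add the class's median to a barrier at B3LYP-D3(BJ)/def2-SVP: in eight of ten or more of these steps the sum lay within 1.4 kcal/mol of the barrier at ωB97M-V/def2-TZVP; on a next step of the class allow for as much. For this step the sum is 9.6 kcal/mol and the barrier at ωB97M-V/def2-TZVP 8.8 kcal/mol: 0.8 kcal/mol apart, within the allowance.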